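Let us start with what stands on the board. Our reactant is `CC(C)(C)[C:9]([CH2:6][O:3][CH:1]=[CH2:8])=[CH2:2]`, and whichever way it goes it ends as `CC(C)(C)[C:9](=[CH2:6])[CH2:2][CH2:8][CH:1]=[O:3]`. The O3-C6 bond links two three-atom pieces. On one side O3 is bonded to C1, a vinyl carbon that carries one hydrogen and is double-bonded to the methylene end C8. On the other side it is bonded to the methylene C6, which sits on C9, and C9 is double-bonded to the methylene end C2. The only substituent on these six atoms is the tert-butyl group on C9, the middle carbon of the allyl piece. The two ends that have to meet, C8 and C2, carry only hydrogens.

Now the bookkeeping, which we share between both paths. C8-C2 forms, and O3-C6 breaks. C1-O3 rises to a double bond and gives us the aldehyde, and C6-C9 rises to a double bond as well. C8-C1 drops to a single bond, and C9-C2 drops to a single bond. At the transition state the reacting atoms form a ring of six atoms, and the fork lies only in the shape of that ring: we call one path chair and the other path boat.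

What would one say from the drawing alone? The forecaster reasoned that the two three-atom pieces would be staggered against each other in the chair. It reasoned that in the boat they would face each other and eclipse at their ends. The forecaster thought that the tert-butyl group should matter little in the chair, since it would not sit at an end where a bond forms. In the boat, the forecaster pictured C9 and C1 as the atoms pushed out of the ring, with the tert-butyl group expected to reach across toward the hydrogen on C1. Both paths share one product, and the forecaster argued that any difference should come from the transition states alone. The forecaster expected that the chair path would have the lower barrier, by a gap of several units.

Before any energy goes on the board we fix our convention: unless something else is named, an energy here is an electronic energy at ωB97M-V/def2-TZVP on geometries from B3LYP-D3(BJ)/def2-SVP in the gas phase, and a barrier is counted from the reactant at its lowest located minimum. Which shape, then: the blind forecast that the chair path would have the lower barrier holds: the barrier in electronic energy above the reactant at its lowest located minimum at ωB97M-V/def2-TZVP//B3LYP-D3(BJ)/def2-SVP in the gas phase on the boat path, 38.4 kcal/mol, is higher than that on the chair path, 33.2 kcal/mol. For the size of the separation, the blind forecast of 6.0 kcal/mol for the gap by which the chair path would lie below the other, both barriers taken in electronic energy above the reactant at its lowest located minimum at ωB97M-V/def2-TZVP//B3LYP-D3(BJ)/def2-SVP in the gas phase, came out 0.8 kcal/mol too large, which counts as a hit.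

We write the result under the two drawings: the barrier in electronic energy above the reactant at its lowest located minimum at ωB97M-V/def2-TZVP//B3LYP-D3(BJ)/def2-SVP in the gas phase of the chair path lies 5.2 kcal/mol below that of the boat path, and the chair path is favoured over the boat path, of the paths computed. The far side of the profile is common ground, and the reaction energy in electronic energy between the separate, relaxed molecules of the two sides at ωB97M-V/def2-TZVP//B3LYP-D3(BJ)/def2-SVP in the gas phase on the boat path, -17.2 kcal/mol, and that on the chair path, -17.2 kcal/mol, are about the same.

Next we ask what sets the two saddle points apart, and for that we need one more definition: by bond order is meant the Wiberg bond order in the IAO basis, at B3LYP-D3(BJ)/def2-SVP. On where the saddle points sit along the way, the transition state is central in both paths. We also note that the two paths are about the same in the mean share of their change in bond order that the two forming and breaking bonds have made and the share of its change in bond order that C8-C2 has made, all at the transition state. Let us take the chair. There O3-C6 stands at 54% of its change in bond order at the chair transition state, and at the chair transition state, C8-C2 is less advanced than O3-C6. Now the boat. Here O3-C6 stands at 59% of its change in bond order at the boat transition state, and O3-C6 is further along than C8-C2 at the boat transition state. How evenly do the six bonds share the work in each shape? In the calculation, the synchronicity at the chair transition state, 0.74, is larger than that at the boat transition state, 0.67.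

One more line for the corner of the board, at the level of the geometries themselves: the barrier in electronic energy above the reactant at its lowest located minimum at B3LYP-D3(BJ)/def2-SVP in the gas phase on the chair path, 28.3 kcal/mol, is lower than that on the boat path, 32.2 kcal/mol.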